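`Clc1cccc(/[CH:9]=[CH:1]/[CH2:3][B:4](Cl)Cl)c1>>Clc1cccc([C@H:9]([B:4](Cl)Cl)[CH:1]=[CH2:3])c1`

`N#CC/[CH:9]=[CH:1]/[CH2:3][B:4](Cl)Cl>>N#CC[C@H:9]([CH:1]=[CH2:3])[B:4](Cl)Cl`

Taken from left to right as drawn, each of the two reactions is a 1,3-borotropic shift of an allylboron compound.

Both reactions are built on the same core: three carbons in a row, C3, C1 and C9, and a boron atom, B4, that carries two chlorines. On the left-hand side of the 3-chlorophenyl member and of the cyanomethyl member stands an open chain, with B4 on the methylene end, C3, and the varied group at the other end of the core, on the alkene carbon C9. On the right-hand side of each stands an isomer of that chain, branched at C9, a stereocentre as drawn, with a bare methylene end at C3. Between the two sides, a new B4-C9 bond forms and the B4-C3 bond breaks. C1-C9 drops to a single bond, and C3-C1 rises to a double bond. The one group that is changed stands on C9, an atom whose bonds change, on both sides. In the 3-chlorophenyl member, C9 is bonded directly to a benzene ring, with the chlorine at the meta position of that ring. In the cyanomethyl member, C9 is bonded to a methylene carbon, and that carbon carries the cyano group.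

One definition serves both members: right-hand side less left-hand side, taken between the reactant and the product, each at its lowest located minimum; only the kind of energy changes; level and medium stay B3LYP-D3(BJ)/def2-SVP and the gas phase; a difference of 1.0 kcal/mol or less is too close to call; above that, the lower reaction energy is the more negative or less positive one; the same structures, optimised at B3LYP-D3(BJ)/def2-SVP, are used for both kinds of energy, and the harmonic frequencies come from that level; the conditions behind a free energy are an ideal gas at 1 atm for each molecule, and 298.15 K.

For the reaction energy in electronic energy the calculation returns 6.0 kcal/mol for the 3-chlorophenyl member and 1.7 kcal/mol for the cyanomethyl member, so that the cyanomethyl member lies 4.3 kcal/mol lower.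

The 3-chlorophenyl member has a reaction energy of 6.1 kcal/mol in free energy, the cyanomethyl member one of 2.8 kcal/mol: the cyanomethyl member is lower in reaction energy by 3.3 kcal/mol.

Subtracting the 3-chlorophenyl member's reaction energy from the cyanomethyl member's gives the energy of a formal exchange: the cyanomethyl member's reaction forwards, the 3-chlorophenyl member's backwards.

Between electronic energy and free energy the shifts in reaction energy are +0.1 kcal/mol for the 3-chlorophenyl member, +1.1 kcal/mol for the cyanomethyl member: the difference goes from -4.3 kcal/mol to -3.3 kcal/mol, a change of 1.0 kcal/mol.

For this class the count runs over 128 pairs, which draw on 93 reactions: this change of the kind of energy shifts a reaction energy by 0.7 kcal/mol and the difference within a pair by 1.3 kcal/mol, median sizes; in eight pairs out of ten the difference changes by at most 2.0 kcal/mol; of 103 pairs with a lower member in electronic energy, that member is still the lower in free energy in 96, the other one in none, and the call is too close in 7; the pairs counted for the class include this pair.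

Looking ahead to the next pair of this class, the difference in electronic energy is kept as the estimate in free energy, with 2.0 kcal/mol either way covering eight cases out of ten; the lower member stays the lower in 96 of 103 pairs that can be ranked; for a single reaction energy the median shift, 0.7 kcal/mol, is not above the 1.3 kcal/mol by which a difference changes; what is measured is the change of the kind of energy, not the error of the harmonic treatment.

The rule, applied to this pair, misses by 1.0 kcal/mol, within the 2.0 kcal/mol allowed; and the cyanomethyl member keeps the lower reaction energy from electronic energy to free energy.

How often such an estimate holds was counted on some computed cases of the class; for further cases it may hold less often.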